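What does it take for two open-chain molecules to close a five-membered ring? The step as drawn runs `COC(=O)C[C:9]#[N+:4][S-:7].C/[N:5]=[CH:2]/CC(F)(F)F>>COC(=O)C[C:9]1=[N:4][S:7][N:5](C)[C@@H:2]1CC(F)(F)F`. As drawn, from left to right, this step is a 1,3-dipolar cycloaddition of a nitrile sulfide to an imine. This way round is one of two ways in which these two partners could add; calculation alone does not settle which way such partners take in an experiment. Partner A is `COC(=O)C[C:9]#[N+:4][S-:7]`, which bears N4, S7 and C9, and partner B is `C/[N:5]=[CH:2]/CC(F)(F)F`, which bears C2 and N5. Two bonds form, C9-C2 and S7-N5, and they close the ring through C9, N4, S7, N5 and C2. The triple bond C9-N4 of partner A is drawn as a double bond in the product, and C2-N5 of partner B drops to a single bond. C9 carries a methylene group with the ester group on it. C2 carries a hydrogen and a methylene group with the trifluoromethyl group on it, and N5 carries a methyl group. In partner A, N4 bears a formal positive charge and S7 a formal negative one. The structures leave several questions open. How long are the new bonds at the transition state, which partner gives electrons, and what does it cost to bend each partner into shape?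

The saddle point shows lengths of 2.10 Å for C9-C2 and 2.54 Å for S7-N5 at the transition state. The ring of the product has a C9-C2 distance of 1.54 Å at the product end of the path, with an S7-N5 distance of 1.76 Å. For the state of the bonds at the saddle point, charges are IAO charges and bond orders are Wiberg bond orders in the IAO basis, at B3LYP-D3(BJ)/def2-SVP. The bond order of C9-C2 at the transition state, 0.38, is larger than that of S7-N5, 0.30. C9-C2 has covered 40% of the way to its product bond order at the transition state, and S7-N5 has covered 32% of the way to its product bond order. The two multiple bonds of the partners carry a bond order of 2.08 for C9-N4 and a bond order of 1.57 for C2-N5. On average the two forming bonds stand at 36% of their change in bond order, and the transition state is early. The path runs in one stage, and the saddle point has a single imaginary frequency of 424i cm-1.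

Which partner gives electrons? The frontier orbitals offer two gaps to compare: the gap from the HOMO of partner B to the LUMO of partner A at B3LYP-D3(BJ)/def2-SVP, 6.7 eV, is larger than the gap from the HOMO of partner A to the LUMO of partner B at B3LYP-D3(BJ)/def2-SVP, 5.2 eV. In the charges, partner A has given up 0.08 e of charge at the transition state, and partner B has taken up 0.08 e of charge at the transition state.

The remaining questions concern energy. The level is ωB97M-V/def2-TZVP//B3LYP-D3(BJ)/def2-SVP in the gas phase, the energies are given in electronic energy and a barrier is counted from the complex of the two partners, unless something else is named. What does bending each partner into shape cost? The electronic distortion energy of partner B at B3LYP-D3(BJ)/def2-SVP in the gas phase, 10.6 kcal/mol, is smaller than that of partner A, 21.9 kcal/mol. The 21.9 kcal/mol of electronic energy to distort partner A, the 10.6 kcal/mol of electronic energy to distort partner B and the electronic interaction energy of -25.0 kcal/mol between them add up to the barrier of 7.5 kcal/mol in electronic energy above the separated molecules at B3LYP-D3(BJ)/def2-SVP in the gas phase. How high is the barrier, and where does the step end? The climb along the path comes to a barrier of 22.6 kcal/mol above the complex of the two partners, in electronic energy at ωB97M-V/def2-TZVP//B3LYP-D3(BJ)/def2-SVP in the gas phase. The path ends with a -30.7 kcal/mol reaction energy between the minima at the two ends of the path, in electronic energy at ωB97M-V/def2-TZVP//B3LYP-D3(BJ)/def2-SVP in the gas phase.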